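Start with the drawing, `N#CC[N:6]=[N+:9]=[N-:4].CN(C)[C:1]#[C:7]C>>CN(C)[c:1]1[n:6](CC#N)[n:9][n:4][c:7]1C`, and ask what sits on the reacting atoms. C1 carries a dimethylamino group and C7 a methyl group, and a triple bond joins the two. N6 of the azide carries a cyanomethyl group, N9 stands in the middle of the chain and N4 at its end. Two bonds form, N6-C1 and N4-C7. The product holds a five-membered ring of two carbons and three nitrogens. The step drawn here, read from left to right, is a 1,3-dipolar cycloaddition of an azide to an alkyne.

What should the barrier be, judging by the structures alone? The forecaster reasoned that the dimethylamino group would push electron density through the triple bond onto C7. It reasoned that the cyanomethyl group would lower the azide's orbitals. The forecaster concluded that such a strong match should bring the barrier beneath that of plain partners. It assumed that the amino lone pair would lose conjugation with the triple bond, and that this penalty would stop the barrier from going further down. And the energy of the whole step? The forecaster argued that turning a triple bond and an azide into a triazole ring with two new sigma bonds should be very exothermic. The forecaster thought the amino group on the ring should push this deeper, and it judged that starting from the complex would take a little away.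

Before any number, what exactly is being counted? What follows is electronic energy at ωB97M-V/def2-TZVP on geometries from B3LYP-D3(BJ)/def2-SVP in the gas phase, with each barrier counted from the complex of the two partners, wherever nothing else is named. How high, then, is the saddle point? The calculation gives a barrier that comes to 15.6 kcal/mol above the complex of the two partners, in electronic energy at ωB97M-V/def2-TZVP//B3LYP-D3(BJ)/def2-SVP in the gas phase. The blind forecast of 16.0 kcal/mol for the barrier in electronic energy above the complex of the two partners at ωB97M-V/def2-TZVP//B3LYP-D3(BJ)/def2-SVP in the gas phase proved 0.4 kcal/mol too high, which counts as a hit.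

Does that figure survive a change in the kind of energy? Zero-point motion leads to a barrier that comes to 15.9 kcal/mol above the complex of the two partners, in electronic energy with zero-point energy at ωB97M-V/def2-TZVP//B3LYP-D3(BJ)/def2-SVP in the gas phase. Thermal terms come next, and the computed value is a barrier that comes to 14.7 kcal/mol above the complex of the two partners, in enthalpy at ωB97M-V/def2-TZVP//B3LYP-D3(BJ)/def2-SVP in the gas phase. For free energy, the harmonic treatment yields a barrier that comes to 19.3 kcal/mol above the complex of the two partners, in free energy (harmonic, 1 atm) at ωB97M-V/def2-TZVP//B3LYP-D3(BJ)/def2-SVP in the gas phase. How much of this hangs on the low modes? Treated after Grimme, they leave a barrier that comes to 17.6 kcal/mol above the complex of the two partners, in free energy (low modes after Grimme, 1 atm) at ωB97M-V/def2-TZVP//B3LYP-D3(BJ)/def2-SVP in the gas phase. The standard state of a free energy for dissolved species names the concentration to which every species is referred, a fixed molarity in place of a fixed gas pressure. On that reference, the harmonic treatment gives a barrier that comes to 19.3 kcal/mol above the complex of the two partners, in free energy (harmonic, 1 M) at ωB97M-V/def2-TZVP//B3LYP-D3(BJ)/def2-SVP in the gas phase. The low-mode treatment on the same reference gives a barrier that comes to 17.6 kcal/mol above the complex of the two partners, in free energy (low modes after Grimme, 1 M) at ωB97M-V/def2-TZVP//B3LYP-D3(BJ)/def2-SVP in the gas phase.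

One more thing has to be asked: what does the method itself contribute, with the geometries kept? On the geometries optimised at B3LYP-D3(BJ)/def2-SVP, the saddle point's and those of the minima on both sides, the barrier in electronic energy above the complex of the two partners in the gas phase comes to 9.9 kcal/mol at B3LYP-D3(BJ)/def2-SVP, 9.0 kcal/mol at B3LYP/6-31G(d), 11.3 kcal/mol at B3LYP-D3(BJ)/def2-TZVP, 16.0 kcal/mol at ωB97X-D/def2-TZVP and 15.6 kcal/mol at ωB97M-V/def2-TZVP. What separates each of these from the level of the geometries? Taken one at a time, in electronic energy in the gas phase, the change from B3LYP-D3(BJ)/def2-SVP to B3LYP/6-31G(d)//B3LYP-D3(BJ)/def2-SVP moves the barrier, counted from the complex of the two partners, by 0.9 kcal/mol: the two values count as about the same. Then in electronic energy in the gas phase, the change from B3LYP-D3(BJ)/def2-SVP to B3LYP-D3(BJ)/def2-TZVP//B3LYP-D3(BJ)/def2-SVP raises the barrier, counted from the complex of the two partners, by 1.4 kcal/mol. And in electronic energy in the gas phase, the change from B3LYP-D3(BJ)/def2-SVP to ωB97X-D/def2-TZVP//B3LYP-D3(BJ)/def2-SVP raises the barrier, counted from the complex of the two partners, by 6.1 kcal/mol.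

Where does the step lead? The path ends with a reaction energy of -68.2 kcal/mol between the minima at the two ends of the path, in electronic energy at B3LYP-D3(BJ)/def2-SVP in the gas phase. The calculation also finds a reaction energy of -69.9 kcal/mol between the minima at the two ends of the path, in electronic energy at ωB97M-V/def2-TZVP//B3LYP-D3(BJ)/def2-SVP in the gas phase. The blind forecast of -60.0 kcal/mol for the reaction energy in electronic energy between the minima at the two ends of the path at ωB97M-V/def2-TZVP//B3LYP-D3(BJ)/def2-SVP in the gas phase proved 9.9 kcal/mol too high.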